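Read from the drawn structures, the case is a cycloaddition between a furan and an enal. In `Br[c:4]1[cH:8][cH:1]o[cH:5]1` the ring oxygen is flanked by C1 and C5, both carrying a hydrogen; bromine sits on C4, next to C5, while C8, next to C1, is unsubstituted. In `CC/[CH:9]=[CH:6]/C=O` the alkene carbons are C9, which bears the ethyl group, and C6, which bears the formyl group. The product `CC[C@@H:9]1[C@H:1]2O[C@H:5]([C:4](Br)=[CH:8]2)[C@H:6]1C=O` shows what has to happen. C1-C9 forms and C5-C6 forms, so the brominated side of the furan ends up joined to the carbon with the formyl group. C1-C8 drops to a single bond, C4-C5 drops to a single bond and C9-C6 drops to a single bond, while C8-C4 rises to a double bond that keeps the bromine. At the saddle point the reacting atoms form a ring of six atoms, and the arrangement located is the exo one, with the enal s-cis.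

The saddle point and the minima on both sides were optimised once, and each further level is a single point on those geometries. What is open is a matter of numbers. How high is the barrier at the level of the geometries, and what do the remaining levels give for this same step? A convention is needed before any energy: the level is B3LYP-D3(BJ)/def2-SVP in the gas phase and the energies are given in electronic energy, unless something else is named; a barrier is counted from the separated molecules.

The optimisation level itself yields a barrier of 16.8 kcal/mol in electronic energy above the separated molecules at B3LYP-D3(BJ)/def2-SVP in the gas phase. The next entry is a barrier of 15.9 kcal/mol in electronic energy above the separated molecules at B3LYP-D3(BJ)/6-31G(d)//B3LYP-D3(BJ)/def2-SVP in the gas phase. A further single point returns a barrier of 20.7 kcal/mol in electronic energy above the separated molecules at B3LYP-D3(BJ)/def2-TZVP//B3LYP-D3(BJ)/def2-SVP in the gas phase. Turning to the next family, one finds a barrier of 13.3 kcal/mol in electronic energy above the separated molecules at PBE0-D3(BJ)/def2-SVP//B3LYP-D3(BJ)/def2-SVP in the gas phase. Its companion supplies a barrier of 16.3 kcal/mol in electronic energy above the separated molecules at PBE0-D3(BJ)/def2-TZVP//B3LYP-D3(BJ)/def2-SVP in the gas phase. The remaining single point amounts to a barrier of 20.5 kcal/mol in electronic energy above the separated molecules at ωB97M-V/def2-TZVP//B3LYP-D3(BJ)/def2-SVP in the gas phase.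

The reaction energy is treated separately, with a -8.5 kcal/mol reaction energy in electronic energy between the separate, relaxed molecules of the two sides at B3LYP-D3(BJ)/def2-SVP in the gas phase as the reference entry. The same family also has a -10.6 kcal/mol reaction energy in electronic energy between the separate, relaxed molecules of the two sides at B3LYP-D3(BJ)/6-31G(d)//B3LYP-D3(BJ)/def2-SVP in the gas phase and a -3.6 kcal/mol reaction energy in electronic energy between the separate, relaxed molecules of the two sides at B3LYP-D3(BJ)/def2-TZVP//B3LYP-D3(BJ)/def2-SVP in the gas phase. Then come a -17.3 kcal/mol reaction energy in electronic energy between the separate, relaxed molecules of the two sides at PBE0-D3(BJ)/def2-SVP//B3LYP-D3(BJ)/def2-SVP in the gas phase and a -13.8 kcal/mol reaction energy in electronic energy between the separate, relaxed molecules of the two sides at PBE0-D3(BJ)/def2-TZVP//B3LYP-D3(BJ)/def2-SVP in the gas phase. The series closes with a -13.0 kcal/mol reaction energy in electronic energy between the separate, relaxed molecules of the two sides at ωB97M-V/def2-TZVP//B3LYP-D3(BJ)/def2-SVP in the gas phase.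

How does each barrier stand against that of the optimisation level? In electronic energy in the gas phase, the change from B3LYP-D3(BJ)/def2-SVP to B3LYP-D3(BJ)/6-31G(d)//B3LYP-D3(BJ)/def2-SVP moves the barrier, counted from the separated molecules, by 0.9 kcal/mol, which counts as about the same. In electronic energy in the gas phase, the change from B3LYP-D3(BJ)/def2-SVP to B3LYP-D3(BJ)/def2-TZVP//B3LYP-D3(BJ)/def2-SVP raises the barrier, counted from the separated molecules, by 3.9 kcal/mol. In electronic energy in the gas phase, the change from B3LYP-D3(BJ)/def2-SVP to PBE0-D3(BJ)/def2-SVP//B3LYP-D3(BJ)/def2-SVP lowers the barrier, counted from the separated molecules, by 3.5 kcal/mol. In electronic energy in the gas phase, the change from B3LYP-D3(BJ)/def2-SVP to PBE0-D3(BJ)/def2-TZVP//B3LYP-D3(BJ)/def2-SVP moves the barrier, counted from the separated molecules, by 0.5 kcal/mol, which counts as about the same. In electronic energy in the gas phase, the change from B3LYP-D3(BJ)/def2-SVP to ωB97M-V/def2-TZVP//B3LYP-D3(BJ)/def2-SVP raises the barrier, counted from the separated molecules, by 3.7 kcal/mol.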